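What can be settled from the drawing alone, before any number is asked for? In `CC[N+:6](=[CH2:3])[O-:2].Fc1cccc([C:4]#[CH:7])c1>>CC[N:6]1[CH2:3][C:4](c2cccc(F)c2)=[CH:7][O:2]1`, the nitrone `[CH2:3]=[N+:6]([O-:2])CC` carries an ethyl group on N6, and its two ends are C3 and O2. Two bonds form, C3-C4 and O2-C7, and a ring of five atoms closes. C3-N6 drops to a single bond, and C4-C7 drops from a triple to a double bond.

What, then, is different between the two reactions? The nitrone stays the same, and the alkyne end C7 carries a hydrogen in both. The one change sits on C4, an atom of a forming bond. In `[CH:7]#[C:4]c1cccc(F)c1` that atom bears a 3-fluorophenyl ring directly, with the fluorine meta to the triple bond. In `[CH:7]#[C:4]CC(=O)OC` it bears a (methoxycarbonyl)methyl group, where a saturated methylene stands between C4 and the ester group.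

The forecaster expected no conjugation between the ester group and the triple bond. It reasoned that conjugation with the ring would narrow both orbital gaps with the nitrone. The forecaster thought the ring could also delocalize the partial character building at C4. It expected the meta fluorine to help the attack a little. The forecaster concluded that the 3-fluorophenyl member would have the lower barrier; it also guessed a size for the gap.

Unless something else is named, an energy here is an electronic energy at ωB97M-V/def2-TZVP on geometries from B3LYP-D3(BJ)/def2-SVP in the gas phase and a barrier is counted from the separated molecules. Now the order of the two barriers: the blind forecast that the 3-fluorophenyl member would have the lower barrier does not hold: the barrier in electronic energy above the separated molecules at ωB97M-V/def2-TZVP//B3LYP-D3(BJ)/def2-SVP in the gas phase for the 3-fluorophenyl member, 13.6 kcal/mol, is higher than that for the (methoxycarbonyl)methyl member, 11.4 kcal/mol. How far apart do the two members stand? In the calculation, the barrier in electronic energy above the separated molecules at ωB97M-V/def2-TZVP//B3LYP-D3(BJ)/def2-SVP in the gas phase of the 3-fluorophenyl member lies 2.2 kcal/mol above that of the (methoxycarbonyl)methyl member. The blind forecast of 2.5 kcal/mol for the gap by which the 3-fluorophenyl member would lie below the other, both barriers taken in electronic energy above the separated molecules at ωB97M-V/def2-TZVP//B3LYP-D3(BJ)/def2-SVP in the gas phase, came out 4.7 kcal/mol too large.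

What has to be known next is what each transition state looks like. Charges are IAO charges and bond orders are Wiberg bond orders in the IAO basis, at B3LYP-D3(BJ)/def2-SVP. Where on the path do these structures stand? The transition state is early in both members. The group stands on C4. The bond to ask about next is C3-C4, and beside it O2-C7, at the other end of the alkyne. How do the two compare within each member? At the transition state of the (methoxycarbonyl)methyl member, C3-C4 and O2-C7 are about equally far along, and O2-C7 and C3-C4 are about equally far along at the transition state of the 3-fluorophenyl member.

What about the charges on the reacting atoms and the evenness of the change? In the calculation, the two members are about the same in the mean share of their change in bond order that the two forming bonds have made, the charge on C3, the charge on O2, the charge on C4 and the synchronicity, all at the transition state. One atom is still open, the terminal carbon that O2 attacks: the charge on C7 at the transition state of the (methoxycarbonyl)methyl member, -0.16 e, is more negative than that at the transition state of the 3-fluorophenyl member, -0.12 e.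

And where does the step end? The reaction energy in electronic energy between the separate, relaxed molecules of the two sides at ωB97M-V/def2-TZVP//B3LYP-D3(BJ)/def2-SVP in the gas phase for the 3-fluorophenyl member, -50.6 kcal/mol, is higher than that for the (methoxycarbonyl)methyl member, -52.0 kcal/mol.

A sceptic asks one thing more: what do the two barriers look like at the level used for the geometries? The barrier in electronic energy above the separated molecules at B3LYP-D3(BJ)/def2-SVP in the gas phase for the 3-fluorophenyl member, 8.9 kcal/mol, is higher than that for the (methoxycarbonyl)methyl member, 5.9 kcal/mol.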